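`c1cccc(-c2c(on[c:7]2[O-:5])C2CCNCC2)c1.[CH3:4][Br:1]`

How high is the barrier for putting a methyl group on O5 in this step: `c1cccc(-c2c(on[c:7]2[O-:5])C2CCNCC2)c1.[CH3:4][Br:1]>>C1(CCNCC1)c1on[c:7](c1-c1ccccc1)[O:5][CH3:4].[Br-:1]`?

The change drawn is a halide displacement at carbon by an aryloxide.

I start with the drawing, as I do with any reaction I am planning. The substrate is built on a five-membered ring in which one oxygen and one nitrogen sit next to each other. O5 is bonded to C7 and carries the negative charge. C7 has the ring nitrogen on one side, and on the other a ring carbon that bears a phenyl group. The next ring carbon bears a saturated six-membered ring with a nitrogen in it. In the bromomethane, C4 carries three hydrogens and Br1.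

Two bonds change as drawn: O5-C4 forms and C4-Br1 breaks. The products are a neutral methyl ether and bromide. That leaves several plain questions. How long are those two bonds at the saddle point? How far has each one changed there? What happens to O5-C7, the bond that ties the reacting oxygen to the ring? Which partner gives up electrons?

The saddle point shows O5-C4 at 2.02 Å and C4-Br1 at 2.38 Å at the saddle point. For scale, the calculation yields C4-Br1 measuring 1.97 Å in the path's first minimum and O5-C4 measuring 1.45 Å in the path's last minimum.

To judge the bonds, a word on terms: bond orders (Wiberg) and charges are those of GFN2-xTB. The transition state has a bond order of 0.34 for O5-C4 at the transition state and a bond order of 0.56 for C4-Br1. The ring side of the oxygen belongs in the same picture, with a bond order of 1.34 for O5-C7.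

Now the electrons. The substrate has given up charge at the saddle point, and the bromomethane has taken up charge at the transition state.

That brings me back to the question I opened with, the cost of the step.

The origin of both geometries and energies is a neural network potential named OrbMol v2.

For the energy, gas-phase free energy (Grimme's treatment of low modes, 1 atm and 298 K) is meant, counted from the complex of both partners, where nothing else is named.

This methyl transfer to O5 comes with a 13.2 kcal/mol barrier. The path began from a single starting conformer. The potential stands in for ωB97M-V with def2-TZVPD.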